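Let us stand where the forecaster stood. It could see the two structures, the bonds that change, the level, the medium and the question asked, and it could see no number of the calculation. We write the step on the board: `C[S:1](C)=O.N#Cc1ccc([C:3](=[O:8])[O:2][OH:5])cc1>>C[S:1](C)(=O)=[O:5].N#Cc1ccc([C:3]([OH:8])=[O:2])cc1`. The step drawn here, read from left to right, is an oxidation of a sulfoxide to a sulfone by a peracid. Partner A is `C[S:1](C)=O`, which bears S1, and partner B is `N#Cc1ccc([C:3](=[O:8])[O:2][OH:5])cc1`, which bears O2, C3, O5, H5 and O8.

We read the drawing from left to right. S1 carries two methyl groups and one oxygen, and on the right it carries O5 as well, so S1-O5 forms. O5 comes out of the peroxide link of partner B, so O5-O2 breaks. On the left H5 stands on O5 and on the right it stands on O8, so O5-H5 breaks and H5-O8 forms. Around C3, O2-C3 rises to a double bond and C3-O8 drops to a single bond, which leaves partner B as a carboxylic acid. The benzene ring carries the cyano group across from C3.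

Now the forecaster's reasoning, starting with the height of the climb. The forecaster reasoned that the existing sulfur-oxygen bond would drain electron density from S1 and make it a poor nucleophile. The forecaster argued that the cyano group should make the peracid a better oxidant and should lower the barrier somewhat. Both effects would go into one figure for the barrier above the complex of the two partners.

The geometry of the saddle point came next in its thinking. The forecaster assumed that the proton would move behind the oxygen transfer. H5 should stay on O5 at a distance close to a normal hydroxyl bond, and it should reach O8 across a short contact. The forecaster expected the breaking of O5-O2 and the making of S1-O5 to stand midway at the saddle point, while the proton should still wait on O5. The forecaster concluded that the transition state would be central overall.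

We turn to the calculation, and we begin with the height. Energies are given in electronic energy at ωB97M-V/def2-TZVP//B3LYP-D3(BJ)/def2-SVP in the gas phase, unless something else is named, and a barrier is counted from the complex of the two partners. With the saddle point and the minima on both sides kept as optimised at B3LYP-D3(BJ)/def2-SVP, the barrier in electronic energy above the complex of the two partners in the gas phase comes to 11.0 kcal/mol at B3LYP-D3(BJ)/def2-SVP, 21.7 kcal/mol at M06-2X/6-311+G(d,p), 13.4 kcal/mol at PBE0-D3(BJ)/def2-SVP, 17.6 kcal/mol at ωB97X-D/def2-TZVP and 19.1 kcal/mol at ωB97M-V/def2-TZVP. The blind forecast of 20.0 kcal/mol for the barrier in electronic energy above the complex of the two partners at ωB97M-V/def2-TZVP//B3LYP-D3(BJ)/def2-SVP in the gas phase came out 0.9 kcal/mol too high, which counts as a hit. The path as a whole carries a reaction energy in electronic energy between the minima at the two ends of the path at ωB97M-V/def2-TZVP//B3LYP-D3(BJ)/def2-SVP in the gas phase that comes to -82.8 kcal/mol.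

Next we look at the saddle point itself, which has a single imaginary frequency of 324i cm-1. The path has a single stage. What moves in that mode? Of the stretching of the four forming and breaking bonds in the imaginary mode, O5-O2 makes up 52%, and of the stretching of the four forming and breaking bonds in the imaginary mode, S1-O5 makes up 46%. Of the stretching of the four forming and breaking bonds in the imaginary mode, H5-O8 makes up 2%, and of the stretching of the four forming and breaking bonds in the imaginary mode, O5-H5 makes up 0%.

We take the proton now, on the oxygen that holds it. The optimised structures have an O5-H5 distance of 0.99 Å at the reactant end of the path and an O5-H5 distance of 1.00 Å at the transition state. The forecast of 1.02 Å for O5-H5 came out 0.02 Å too long, which counts as a hit. We move across to the oxygen that receives it. The path ends with an H5-O8 distance of 1.00 Å at the product end of the path, and the saddle point has an H5-O8 distance of 1.69 Å at the transition state. The forecast of 1.60 Å for H5-O8 came out 0.09 Å too short, which counts as a hit.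

The oxygen transfer is the next thing on the board. The peroxide link starts from an O5-O2 distance of 1.43 Å at the reactant end of the path and stands at an O5-O2 distance of 1.78 Å at the transition state. On the sulfur side we find an S1-O5 distance of 2.14 Å and an S1-O5 distance of 1.49 Å at the product end of the path.

Which way does the charge travel? By bond order is meant the Wiberg bond order in the IAO basis, by charge the IAO charge, at B3LYP-D3(BJ)/def2-SVP. Partner A has given up 0.41 e of charge at the transition state, and partner B has taken up 0.41 e of charge at the transition state. On the sulfur we find a charge of 1.08 e on S1 at the reactant end of the path and a charge of 1.30 e on S1 at the transition state. The departing oxygen of the peroxide link has a charge of -0.16 e on O2 at the reactant end of the path and a charge of -0.33 e on O2 at the transition state. The frontier orbitals belong on the board beside these charges. The gap from the HOMO of partner B to the LUMO of partner A at B3LYP-D3(BJ)/def2-SVP, 8.9 eV, is larger than the gap from the HOMO of partner A to the LUMO of partner B at B3LYP-D3(BJ)/def2-SVP, 3.3 eV.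

What does it cost each molecule to reach this geometry? The electronic distortion energy of partner A at B3LYP-D3(BJ)/def2-SVP in the gas phase, 1.6 kcal/mol, is smaller than that of partner B, 21.4 kcal/mol. Between the two at the saddle point we have an electronic interaction energy of -19.0 kcal/mol between the two distorted partners at the transition state at B3LYP-D3(BJ)/def2-SVP in the gas phase.

That leaves the bonds themselves. Of the two that break, the bond order of O5-H5 at the transition state, 0.73, is larger than that of O5-O2, 0.53. Of the two that form, the bond order of S1-O5 at the transition state, 0.32, is larger than that of H5-O8, 0.13. As for the sequence, along the path O5-O2 changes before S1-O5, and along the path H5-O8 and O5-H5 change together. How far has each bond come at the saddle point? O5-O2 has covered 45% of the way to its product bond order at the transition state, and S1-O5 has covered 29% of the way to its product bond order. H5-O8 has covered 11% of the way to its product bond order, and O5-H5 has covered 4% of the way to its product bond order. The four forming and breaking bonds have made 22% of their change in bond order on average. The blind forecast that the transition state would be central does not hold: this is an early transition state.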